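`CCC(=O)/[C:7](C)=[S+:3]/[O-:4].CS[CH:8]=[CH2:9]`

Student: Which bonds change when these two molecules join, and how high is the barrier?

Tutor: Start with the ring of five atoms in the product, C7, S3, O4, C9 and C8 in that order around, and read it off the drawing: `CCC(=O)/[C:7](C)=[S+:3]/[O-:4].CS[CH:8]=[CH2:9]>>CCC(=O)[C@@:7]1(C)[S:3][O:4][CH2:9][C@H:8]1SC`. The step drawn here, read from left to right, is a 1,3-dipolar cycloaddition of a sulfine (a thiocarbonyl oxide) to an alkene. This sulfine has two forms, and this step starts from the one with the larger group on carbon across from the oxygen; its barrier and reaction energy count from that form alone. As for the names, partner A is `CCC(=O)/[C:7](C)=[S+:3]/[O-:4]`, which bears S3, O4 and C7, and partner B is `[CH2:9]=[CH:8]SC`, which bears C8 and C9.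

Now go round the ring. Two bonds form, C7-C8 and O4-C9. C7-S3 drops to a single bond, and so does C8-C9. In the drawing of partner A, S3 bears a positive charge and O4 a negative one; the product shows neither charge. What sits on the reacting atoms? C7 carries a methyl group and a carbonyl group, and that carbonyl carbon bears an ethyl group. C8 carries a methylthio group, and C9 is the methylene end of partner B. That leaves some open questions. What does the transition state look like? Which partner gives electrons to the other? How high is the barrier, and where does the step end?

Take the geometry. The saddle point has its five reacting atoms in a ring, with lengths of 2.40 Å for C7-C8 and 1.92 Å for O4-C9 at the transition state. The finished ring has C7-C8 measuring 1.57 Å at the product end of the path and O4-C9 measuring 1.41 Å.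

By bond order is meant the Wiberg bond order in the IAO basis, by charge the IAO charge, at B3LYP-D3(BJ)/def2-SVP. How far has each new bond come by that measure? In the optimised structure, C7-C8 has made 32% of its change in bond order at the transition state, and O4-C9 has made 48% of its change in bond order. Where does that put the saddle point on the path? The transition state is early, and the path has a single stage.

Now the electrons. Partner B has given up 0.20 e of charge at the transition state, and partner A has taken up 0.20 e of charge at the transition state. Among the frontier orbitals, the gap from the HOMO of partner B to the LUMO of partner A at B3LYP-D3(BJ)/def2-SVP, 2.7 eV, is smaller than the gap from the HOMO of partner A to the LUMO of partner B at B3LYP-D3(BJ)/def2-SVP, 7.3 eV.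

Now the energies: unless something else is named, an energy here is a free energy (low modes after Grimme, 1 atm) at ωB97M-V/def2-TZVP on geometries from B3LYP-D3(BJ)/def2-SVP in the gas phase and a barrier is counted from the complex of the two partners. How high is the climb? The calculation gives a 32.8 kcal/mol barrier above the complex of the two partners, in free energy (low modes after Grimme, 1 atm) at ωB97M-V/def2-TZVP//B3LYP-D3(BJ)/def2-SVP in the gas phase. What does it cost, in electronic energy, to bend each partner into shape? Here the 17.9 kcal/mol of electronic energy to distort partner A, the 10.1 kcal/mol of electronic energy to distort partner B and the electronic interaction energy of -18.5 kcal/mol between them add up to the barrier of 9.5 kcal/mol in electronic energy above the separated molecules at B3LYP-D3(BJ)/def2-SVP in the gas phase. And where does the step end? Past the saddle point comes a reaction energy of -17.1 kcal/mol between the minima at the two ends of the path, in free energy (low modes after Grimme, 1 atm) at ωB97M-V/def2-TZVP//B3LYP-D3(BJ)/def2-SVP in the gas phase.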